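Here is the molecule I wanted to talk through with you: `[H]/N=C(\N)c1ccc2ccc(C[N:7](S(C)(=O)=O)[CH:4]3[CH2:2][CH2:5][N:3](S(C)(=O)=O)[CH2:1][CH2:6]3)cc2c1`. Start at the far end, where an amidine sits on one ring of a naphthalene. Cross to the other ring of that naphthalene and you reach a methylene arm, which leads to N7. N7 carries a methylsulfonyl group and is bonded to C4. C4 belongs to a six-membered ring with one nitrogen, N3, straight across from it, and N3 carries the second methylsulfonyl group. No bond forms or breaks: this is a piperidine ring passing out of its chair. Walking round from C4, the ring atoms run C2, C5, N3, C1, C6 and back to C4, and those six atoms are the moving part. Behind structures and energies stands the neural network potential OrbMol v2.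

Working from the drawing alone, the forecaster treated this as a cyclohexane-like ring and started from the ordinary change from chair to twist-boat. The sulfonyl on N3 seemed to pull that nitrogen toward planarity, and with weaker torsional preferences and shorter bonds at C1-N3 and C5-N3, eclipsing looked cheaper there, so the flattest part of the transition region could sit around N3 and trim the barrier a little. The twist form also seemed to relieve some strain between the sulfonyl and the neighbouring equatorial hydrogens, which put its end point a little under that of the carbocycle. N7 looked able to stay pseudo-equatorial throughout and add little, though its congested sulfonyl and naphthylmethyl arms might crowd the hydrogens on C2 and C6 and cancel part of the relief at N3. The distant naphthalene with its amidine was judged a spectator, apart from a possible folded contact with a sulfonyl oxygen in the gas phase. The forecaster settled on a barrier just under the cyclohexane figure and an end point somewhat below the cyclohexane one as well.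

Now for what came back. The potential stands in for ωB97M-V with def2-TZVPD. From the chair the ring moves to a boat-like form. N7 on C4 is equatorial in the starting chair. The two methylsulfonyl groups stay on N7 and N3 throughout, with C4 and the rest of the ring between them. In the chair the total of the bond angles around N3 is about 350°, at the top 350°, in the boat-like form about 355°. The ring's puckering amplitude reads 0.54 Å at the top, against 0.55 Å in the chair and 0.68 Å in the boat-like form. Gas-phase electronic energy is meant, counted from the first minimum. The ring makes a climb of 8.6 kcal/mol to the saddle point. The path started from a single initial conformer. The guess for the barrier, 9.5 kcal/mol, was 0.9 kcal/mol too high. The step ends 4.3 kcal/mol above its start, and the ring then faces a barrier of 4.3 kcal/mol for the way back. The guess for end minus start, 4.6 kcal/mol, proved 0.3 kcal/mol too high. Other ways out of this chair, and the other chair, were not computed.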